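In the reaction `N#Cc1cccc([C:9]#[N+:4][CH2-:1])c1.FC(F)(F)[C:7]#[N:3]>>N#Cc1cccc([C:9]2=[N:4][CH2:1][N:3]=[C:7]2C(F)(F)F)c1`, C9 sits directly on a benzene ring, and that ring carries a cyano group meta to it. This cyano group stands unchanged on both sides of the arrow. C9 is joined by a triple bond to N4, which bears a formal positive charge, and N4 is joined to C1, a methylene end with a formal negative charge. In the other partner, C7 carries a trifluoromethyl group and is joined by a triple bond to N3. C1 carries two hydrogen atoms and no other group, while C9 and C7 each bear a carbon substituent.

As drawn, from left to right, this step is a 1,3-dipolar cycloaddition of a nitrile ylide to a cyano group.

The product as drawn holds a five-membered ring with two nitrogen atoms and no formal charges. The two ring carbons that bear substituents stand next to each other, one with the aryl group and one with the trifluoromethyl group. Two bonds form: C9-C7 links the aryl-bearing carbon to the carbon with the trifluoromethyl group, and C1-N3 links the methylene end to the nitrogen of the other partner. Each partner brings a chain of atoms to the ring: C9, N4 and C1 from the nitrile ylide, C7 and N3 from the other partner. C7-N3 and C9-N4 are each drawn triple on the left and double on the right. C1 stands between N4 and N3 in the drawn ring.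

The path from left to right is now followed in energy and in bond order. Energies are given in electronic energy at B3LYP-D3(BJ)/def2-SVP in the gas phase and a barrier is counted from the complex of the two partners, unless something else is named. The bond orders are of Wiberg's kind, in the IAO basis. The path runs in one stage. The distances to follow are those between C9 and C7 and between C1 and N3. The point at 25% of the stretch of the path in which the bonds change has an electronic energy at B3LYP-D3(BJ)/def2-SVP in the gas phase of 2.4 kcal/mol above the complex of the two partners, with 2.29 Å for C9-C7 (bond order 0.23), 2.60 Å for C1-N3 (0.14).

Where does the transition state lie? The transition state lies at 30% of the stretch of the path in which the bonds change. How high does the path stand there? The calculation gives a barrier that comes to 2.5 kcal/mol above the complex of the two partners, in electronic energy at B3LYP-D3(BJ)/def2-SVP in the gas phase, and beside it stands a barrier that comes to 4.0 kcal/mol above the complex of the two partners, in electronic energy at ωB97M-V/def2-TZVP//B3LYP-D3(BJ)/def2-SVP in the gas phase. How far have the two forming bonds come at the transition state? The two forming bonds have made 18% of their change in bond order at the transition state, on average: by that measure (under 40% early, over 60% late) it is early; where it lies on the way, in per cent of the stretch, is another measure.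

Read C9-C7 and C1-N3 once more. The point at 98% of the stretch of the path in which the bonds change has an electronic energy at B3LYP-D3(BJ)/def2-SVP in the gas phase of 51.1 kcal/mol below the complex of the two partners, with 1.60 Å for C9-C7 (bond order 0.96), 1.53 Å for C1-N3 (0.96). The point at 98% of that stretch is not the path's end: its energy stands 11.8 kcal/mol above the minimum at the product end of the path. The step has a reaction energy of -62.9 kcal/mol between the minima at the two ends of the path, in electronic energy at B3LYP-D3(BJ)/def2-SVP in the gas phase.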